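What barrier does the reaction `Fc1ccc([N:6]=[N+:2]=[N-:4])cc1.COC(=O)OC[C:7]#[CH:1]>>COC(=O)OC[c:7]1[n:4][n:2][n:6](-c2ccc(F)cc2)[cH:1]1` have, what lengths do its forming bonds reach at the transition state, and where on the path does that transition state stand?

The forecaster could see the structures and the bonds that change, along with the level and the medium, and it could see no number of the calculation. As drawn, from left to right, this step is a 1,3-dipolar cycloaddition of an azide to an alkyne. Partner A is `[N-:4]=[N+:2]=[N:6]c1ccc(F)cc1`, which bears N2, N4 and N6, and partner B is `[CH:1]#[C:7]COC(=O)OC`, which bears C1 and C7. In the drawing, N6 carries the para-fluorophenyl ring and N4 is the terminal azide nitrogen. C1 is the terminal alkyne carbon with its hydrogen, and C7 carries the methylene group with the methyl carbonate. N6-C1 and N4-C7 are the two new bonds. The product is a five-membered ring of three nitrogens and two carbons.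

The forecaster reasoned that the fluorine would leave the azide close to an unperturbed aryl azide. It reasoned that the methylene carbonate would be a weak withdrawing group with no conjugation to the triple bond, so that the alkyne would be essentially unactivated. The forecaster argued that the azide would have to bend and the alkyne would have to leave linearity before the orbitals could overlap well; it expected the barrier to come from that distortion. N6 should approach the exposed terminal carbon C1, while N4 should attack the more shielded carbon C7. The forecaster expected N6-C1 to be the shorter forming bond and N4-C7 the somewhat longer one. Both should stay well above the ring bond lengths of the product. The forecaster concluded from its barrier and a strongly exothermic reaction that the transition state would be central.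

Energies come next. The setting, unless another is named: electronic energy, ωB97M-V/def2-TZVP//B3LYP-D3(BJ)/def2-SVP, the gas phase, with a barrier measured from the separated molecules. A first value is a 12.5 kcal/mol barrier at B3LYP-D3(BJ)/def2-SVP in the gas phase, in electronic energy, above the separated molecules. The value that the answer rests on is an 18.0 kcal/mol barrier at ωB97M-V/def2-TZVP//B3LYP-D3(BJ)/def2-SVP in the gas phase, in electronic energy, above the separated molecules, and the blind forecast of 24.0 kcal/mol for the barrier in electronic energy above the separated molecules at ωB97M-V/def2-TZVP//B3LYP-D3(BJ)/def2-SVP in the gas phase lies 6.0 kcal/mol over the calculated value. Next comes a -76.1 kcal/mol reaction energy at ωB97M-V/def2-TZVP//B3LYP-D3(BJ)/def2-SVP in the gas phase, in electronic energy, between the separate, relaxed molecules of the two sides. Looking at the two partners, the electronic distortion energy of partner A at B3LYP-D3(BJ)/def2-SVP in the gas phase, 18.4 kcal/mol, is larger than that of partner B, 7.0 kcal/mol. Set against that cost stands an electronic interaction energy of -13.0 kcal/mol between the two distorted partners at the transition state at B3LYP-D3(BJ)/def2-SVP in the gas phase.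

Turning to the geometry, the saddle point has a single imaginary frequency of 394i cm-1, and N6-C1 makes up 38% of the stretching of the two forming bonds in the imaginary mode. N4-C7 makes up 62% of the stretching of the two forming bonds in the imaginary mode. The optimised structure shows N6-C1 measuring 2.18 Å at the transition state, and the forecast of 2.15 Å for N6-C1 is 0.03 Å shorter than the calculated value and counts as a hit. The other new bond appears as N4-C7 measuring 2.18 Å, and the forecast of 2.28 Å for N4-C7 is 0.10 Å longer than the calculated value and counts as a hit. The product has N6-C1 measuring 1.36 Å at the product end of the path and N4-C7 measuring 1.36 Å.

How far have the bonds come? The bond orders are of Wiberg's kind, in the IAO basis and the charges are IAO charges, at B3LYP-D3(BJ)/def2-SVP. The bond order of N6-C1 at the transition state, 0.28, and that of N4-C7, 0.29, are about the same. Within the partners stand N2-N4 with a bond order of 2.13 at the transition state and C1-C7 with a bond order of 2.53. The partners themselves carry a net charge of -0.01 e on partner A at the transition state and a net charge of 0.01 e on partner B at the transition state. The path runs in one stage, with a synchronicity of 0.99 at the transition state. The two forming bonds have made 22% of their change in bond order on average at the transition state. The blind forecast that the transition state would be central does not hold: this is an early transition state.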